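How do the bonds change in `Clc1ccc(/[CH:3]=[CH:5]/[CH2:1][B:8]2OCCO2)cc1>>Clc1ccc([C@H:3]([CH:5]=[CH2:1])[B:8]2OCCO2)cc1`, and how far does the barrier of this step depend on the kind of calculation?

B8-C3 has to form and B8-C1 has to break. As drawn, from left to right, this step is a 1,3-borotropic shift of an allylboron compound.

Take the reactant from the left of the drawing. A benzene ring carries a chlorine, and para to that chlorine it carries C3. C3 bears one hydrogen and is doubly bonded to C5, and this double bond is drawn trans. C5 bears one hydrogen and is singly bonded to C1, a methylene carbon. C1 holds the boron, B8. The boron has three neighbours: C1 and two oxygens. A two-carbon bridge ties those oxygens together, so B8 is a member of a five-membered ring, a boronic ester of ethylene glycol.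

That five-membered ring stands unchanged on both sides of the arrow, with its two boron-oxygen bonds intact, and the chlorinated benzene ring stands unchanged as well. Everything that happens lies in the boron and the chain of three carbons C3, C5 and C1. B8-C1 breaks, C1-C5 rises to a double bond, C5-C3 drops to a single bond, and B8-C3 forms. No hydrogen changes its carbon: C1 keeps its two, and C3 and C5 keep one each.

The product has a terminal vinyl group, made of C5 and C1, and C3 now bears four different groups: the hydrogen, the aryl ring, the boron and that vinyl group. C3 is thus a stereocentre, drawn as one enantiomer.

Counted from the reactant at its lowest located minimum: electronic energies, gas phase, geometries from B3LYP-D3(BJ)/def2-SVP throughout. From B3LYP-D3(BJ)/def2-SVP to ωB97M-V/def2-TZVP this step's barrier goes from 42.0 kcal/mol to 40.5 kcal/mol: by -1.5 kcal/mol. The class's own record, 49 steps computed alike: a median move of -1.6 kcal/mol, eight of ten from -2.9 kcal/mol to -0.7 kcal/mol: this step lies inside that span. The barrier at B3LYP-D3(BJ)/def2-SVP with the class's median added came within 1.3 kcal/mol of the barrier at ωB97M-V/def2-TZVP in eight of ten or more of these steps: allow for as much on a next step of the class. On this step itself 42.0 kcal/mol with the median added gives 40.4 kcal/mol, 0.1 kcal/mol from the 40.5 kcal/mol at ωB97M-V/def2-TZVP: within that allowance; without the median added the miss is 1.5 kcal/mol; this step is itself among the 49 steps counted.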